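Read from the drawn structures, `c12c(c(ccc2)-c2c(O)ccc3ccc[n:2]c23)cccc1.C[CH2:1][Br:5]>>c1(O)ccc2c([n+:2](ccc2)[CH2:1]C)c1-c1c2ccccc2ccc1.[Br-:5]` brings two partners together. N2 is a ring nitrogen with two ring neighbours and no substituent. One of these neighbours is a fusion carbon, the carbon beside that fusion carbon bears a naphthyl group, and the next ring carbon bears a hydroxyl group. C1 is a methylene carbon that carries a methyl group and Br5. In the product N2 bears the ethyl group and a formal positive charge, and Br5 is a bromide anion. N2-C1 forms and C1-Br5 breaks.

What happens here is a substitution of halide by the ring nitrogen of a pyridine-type ring.

How high is the barrier of this step, and how many numbers can be quoted for one saddle point? Throughout, numbers mean gas-phase electronic energy, counted from the separated molecules, where nothing else is named. The origin of both geometries and energies is OrbMol v2, a neural network potential. For the saddle point of this step, the computation finds a barrier of 27.0 kcal/mol in electronic energy above the separated molecules. The barrier belongs to one starting conformer.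

What does the kind of energy do to this figure? The treatment of low modes after Grimme gives each vibration an entropy between that of a harmonic oscillator and that of a free rotor, closer to the rotor the softer the vibration, while zero-point energy and enthalpy stay harmonic. On this treatment, free energy (low modes treated after Grimme, 298 K, 1 atm) instead of electronic energy lifts the barrier from the separate molecules by 14.1 kcal/mol. The step then stands at a barrier of 41.1 kcal/mol in free energy above the isolated molecules.

From where is the barrier counted, from the molecules apart or from the minimum that holds both partners? The same saddle point also has a barrier of 35.4 kcal/mol in electronic energy above the complex of both partners. From the complex of the two partners the electronic barrier is 8.4 kcal/mol higher than from the separated molecules. For the free energy, the calculation arrives at a barrier of 36.4 kcal/mol in free energy above the complex of the two partners. The potential stands in for ωB97M-V with def2-TZVPD.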